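`c1ccc([C:4]#[N+:6][CH2-:5])cc1.COCC[C:3]#[CH:9]`

A phenyl ring sits on C4 and a methoxyethyl chain sits on C3 in the reaction as drawn, `c1ccc([C:4]#[N+:6][CH2-:5])cc1.COCC[C:3]#[CH:9]>>COCC[C:3]1=[CH:9][C:4](c2ccccc2)=[N:6][CH2:5]1`. As drawn, from left to right, this step is a 1,3-dipolar cycloaddition of a nitrile ylide to an alkyne. In `c1ccc([C:4]#[N+:6][CH2-:5])cc1`, C4 carries the phenyl ring and is joined by a triple bond to N6, which bears a formal positive charge. N6 is also joined to C5, a methylene end with two hydrogens and a formal negative charge. The two carbons that react are therefore C4 and C5, the ends of this three-atom unit. In `COCC[C:3]#[CH:9]`, the triple bond lies between C3 and C9. C9 is the terminal carbon and bears one hydrogen. C3 bears the chain, in which two methylene groups separate it from the ether oxygen and its methyl group. Two bonds form. C4-C9 joins the phenyl-bearing carbon to the terminal alkyne carbon, and C5-C3 joins the methylene end to the chain-bearing alkyne carbon. The product, `COCC[C:3]1=[CH:9][C:4](c2ccccc2)=[N:6][CH2:5]1`, has a new five-membered ring of C3, C9, C4, N6 and C5, with no formal charges. C9-C3, a triple bond in the alkyne, is a double bond here, and the carbon-nitrogen triple bond of the ylide is a carbon-nitrogen double bond. C4 now bears the phenyl ring, C9 its hydrogen, C3 the chain, and C5 its two hydrogens. Both barriers are electronic energies in the gas phase, counted from the separated molecules, on geometries from B3LYP-D3(BJ)/def2-SVP. This step's barrier reads 11.7 kcal/mol at M06-2X/def2-TZVP and 11.4 kcal/mol at ωB97M-V/def2-TZVP, a move by -0.3 kcal/mol. Among the 143 steps of its class computed alike the median move is -0.4 kcal/mol; between -0.7 kcal/mol and 0.0 kcal/mol lie eight of ten: this step lies inside that span. A small median move, -0.4 kcal/mol: the allowance is what to mind; what carries over to a next step computed alike is the barrier at M06-2X/def2-TZVP plus the class's median, with an allowance of 0.4 kcal/mol, as an estimate of the barrier at ωB97M-V/def2-TZVP: it held in eight of ten or more of these steps. Taken as it is, this step's barrier at M06-2X/def2-TZVP misses the one at ωB97M-V/def2-TZVP by 0.3 kcal/mol; once the median is added the distance is 0.1 kcal/mol (the sum: 11.3 kcal/mol): within the allowance. The 143 steps counted include this step.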